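Two starting structures, `CC(=O)[N-:2]/[N+:3](C)=[N:8]/C` and `CS[C:6]#[C:4]C`, lead to two rival products, and the difference lies in which carbon meets which nitrogen. The three-nitrogen chain carries an acetyl group on N2, a methyl group on the central N3 and another methyl group on N8; N2 bears the formal negative charge and N3 the formal positive charge. The alkyne has its methylthio group on C6 and a methyl group on C4. Each end of the chain has two possible partners. On path 1, N8-C4 and N2-C6 form, as in `CC(=O)[N-:2]/[N+:3](C)=[N:8]/C.CS[C:6]#[C:4]C>>CS[C:6]1=[C:4](C)[N:8](C)[N:3](C)[N:2]1C(C)=O`. On path 2, N8-C6 and N2-C4 form, as in `CC(=O)[N-:2]/[N+:3](C)=[N:8]/C.CS[C:6]#[C:4]C>>CS[C:6]1=[C:4](C)[N:2](C(C)=O)[N:3](C)[N:8]1C`. Both paths make two new carbon-nitrogen bonds, and only the partners change: N8 goes to C4 or C6, and N2 takes the remaining carbon. Each product, `CS[C:6]1=[C:4](C)[N:8](C)[N:3](C)[N:2]1C(C)=O` on one path and `CS[C:6]1=[C:4](C)[N:2](C(C)=O)[N:3](C)[N:8]1C` on the other, holds a five-membered ring of N2, N3, N8, C4 and C6, and in each N8-N3 drops to a single bond and C4-C6 drops from a triple to a double bond.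

Three questions stand open. How far has each new bond come at each transition state? How high is each barrier? And in what do the two transition states differ?

The bond orders are of Wiberg's kind, in the IAO basis and the charges are IAO charges, at B3LYP-D3(BJ)/def2-SVP. On path 1, N8-C4 stands at 35% of its change in bond order at the transition state of path 1, and N2-C6 stands at 27% of its change in bond order. At the transition state of path 2 the reacting atoms form a ring of five atoms. On that path, N8-C6 stands at 29% of its change in bond order at the transition state of path 2, and N2-C4 stands at 29% of its change in bond order.

Now the heights of the two saddle points. For all that comes, barriers are counted from the separated molecules; unless something else is named they are given in electronic energy, in the gas phase, at ωB97M-V/def2-TZVP//B3LYP-D3(BJ)/def2-SVP. In the calculation, from path 1 to path 2 the barrier in electronic energy above the separated molecules at ωB97M-V/def2-TZVP//B3LYP-D3(BJ)/def2-SVP in the gas phase goes down by 6.4 kcal/mol, from 16.5 kcal/mol to 10.1 kcal/mol. Path 2 is favoured over path 1, of the paths computed.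

Do the two saddle points differ in the charges on the reacting nitrogens? At the methyl-bearing end of the chain, the charge on N8 at the transition state of path 1, -0.17 e, is more positive than that at the transition state of path 2, -0.20 e. At the acetyl-bearing end, the charge on N2 at the transition state of path 2, -0.27 e, is more negative than that at the transition state of path 1, -0.24 e. As for the balance of the two new bonds, N8-C6 and N2-C4 are about equally far along at the transition state of path 2. And where on the way from the reactants do the saddle points stand? The transition state is early in both paths.

Now the two products. The acetyl-bearing N2 is bonded to C6 in one ring and to C4 in the other. The reaction energy in electronic energy between the separate, relaxed molecules of the two sides at ωB97M-V/def2-TZVP//B3LYP-D3(BJ)/def2-SVP in the gas phase on path 2, -67.1 kcal/mol, is lower than that on path 1, -63.7 kcal/mol.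

A second pair of barriers stands beside the first: the barrier in electronic energy above the separated molecules at B3LYP-D3(BJ)/def2-SVP in the gas phase on path 2, 4.0 kcal/mol, is lower than that on path 1, 9.2 kcal/mol.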